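`CC(=O)[N-:8]/[N+:2](C)=[N:1]/C.C[CH:9]=[CH2:5]>>CC(=O)[N:8]1[N:2](C)[N:1](C)[C@H:9](C)[CH2:5]1`

`CC(=O)[N-:8]/[N+:2](C)=[N:1]/C.COC(=O)[CH:9]=[CH2:5]>>COC(=O)[C@@H:9]1[N:1](C)[N:2](C)[N:8](C(C)=O)[CH2:5]1`

One class holds both reactions shown: taken from left to right as drawn, either one is a 1,3-dipolar cycloaddition of an azimine to an alkene.

The single change between the two reactions is the group on C9: a methyl group in the methyl member, a methoxycarbonyl group in the methoxycarbonyl member. The left-hand side of each member holds two molecules. One is the same azimine in both, an open chain of three nitrogen atoms, N8, N2 and N1, in which N8 bears an acetyl group and a formal negative charge, N2 a methyl group and a formal positive charge, and N1 a methyl group and a double bond to N2. The other is the alkene, with a double bond between C9 and the methylene end C5: propene in the methyl member, methyl acrylate in the methoxycarbonyl member. The right-hand side of each member is one molecule, a neutral saturated ring of five atoms, three of them nitrogen and two carbon. It has two bonds that the left-hand side lacks: N1-C9 and N8-C5 are new. N1-N2 drops to a single bond, and C9-C5 drops to a single bond. The formal charges on N8 and N2 are gone. The changed group sits directly on C9, an atom whose bonds change: on the left-hand side on an alkene carbon, on the right-hand side on a ring carbon bonded to N1 and C5.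

Lower means further towards the negative; at 1.0 kcal/mol or less apart, two reaction energies are too close to call; the four numbers rest on the structures optimised at B3LYP-D3(BJ)/def2-SVP; neither the kind of energy nor the medium changes: each number is an electronic reaction energy in the gas phase; one definition serves both members: right-hand side less left-hand side, taken between the separate, relaxed molecules of the two sides.

At B3LYP-D3(BJ)/def2-SVP the reaction energy of the methyl member is -44.9 kcal/mol and that of the methoxycarbonyl member -48.0 kcal/mol: a difference of 3.1 kcal/mol, and the methoxycarbonyl member lies lower.

The methyl member's reaction energy at ωB97M-V/def2-TZVP amounts to -47.0 kcal/mol, the methoxycarbonyl member's to -49.3 kcal/mol; the difference comes to 2.3 kcal/mol, and the lower value belongs to the methoxycarbonyl member.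

The difference, the methoxycarbonyl member's reaction energy less the methyl member's, is itself a reaction energy: that of a formal exchange, the methoxycarbonyl member's reaction run forwards and the methyl member's run backwards.

On going from B3LYP-D3(BJ)/def2-SVP to ωB97M-V/def2-TZVP the reaction energy of the methyl member shifts by -2.1 kcal/mol, the one of the methoxycarbonyl member by -1.3 kcal/mol; that takes the difference from -3.1 kcal/mol to -2.3 kcal/mol: a change of 0.8 kcal/mol.

The count for this class covers 289 pairs built from 214 reactions: a pair's difference changes by a median of 0.8 kcal/mol, against 1.4 kcal/mol for a reaction energy alone, both as sizes; in eight pairs out of ten the change is 1.4 kcal/mol or less; a lower member can be named at B3LYP-D3(BJ)/def2-SVP in 224 pairs: at ωB97M-V/def2-TZVP the same member is lower in 203, the other in none, and the call is too close in 21; that count includes this pair.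

For one more pair from the class, take the difference at ωB97M-V/def2-TZVP to be its value at B3LYP-D3(BJ)/def2-SVP: within 1.4 kcal/mol of that value eight times out of ten; in 203 of the 224 ranked pairs the lower member stays the same; single reaction energies are shifted more, but less than twice as much: 1.4 kcal/mol against 0.8 kcal/mol in the median; agreement between the two settings is counted; the accuracy of either level is a separate matter.

The rule, applied to this pair, misses by 0.8 kcal/mol, within the 1.4 kcal/mol allowed; and the methoxycarbonyl member keeps the lower reaction energy from B3LYP-D3(BJ)/def2-SVP to ωB97M-V/def2-TZVP.

How often such an estimate holds was counted on some computed cases of the class; for further cases it may hold less often.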